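What the forecaster could see was the reaction as drawn, `n1c2c(cccc2C)cc(C2C(C(=O)OCC)=C(NC(C)=C2C(OCC)=O)C)[c:5]1[Cl:3].[n-:6]1cccc1>>N1C(=C(C(OCC)=O)C(C(C(=O)OCC)=C1C)c1[c:5](-[n:6]2cccc2)nc2c(c1)cccc2C)C.[Cl-:3]`, together with the bonds that change and the named level and medium; what it could not see was any number of the calculation. In kind, the step is an attack of an anion at an aromatic carbon that bears a halogen. In the substrate, C5 is a ring carbon of the quinoline, bonded to the ring nitrogen and to Cl3, and the neighbouring ring carbon bears a dihydropyridine ring with two ester groups. The pyrrolide carries its formal negative charge on N6. C5-N6 forms and C5-Cl3 breaks, which gives a pyrrole ring bonded through N6 to C5, and chloride.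

The forecaster reasoned that the ring nitrogen next to C5 could take up the negative charge of the addition. It reasoned that pyrrolide was a delocalised, rather soft and weak nucleophile, which would have to give up some of that delocalisation to bond. It judged that this would raise the barrier. The substituent on the carbon next to C5 should hinder the approach of the anion and add to the barrier. The ester groups nearby might give the anion some electrostatic help in the other direction. For the transition state, the forecaster expected bond formation to be well advanced because the carbon should be close to tetrahedral once the charge stood on the ring. It pictured C5-N6 as somewhat longer than a finished bond. It expected C5-Cl3 to be stretched moderately beyond its normal aryl value, with chloride departing in concert but behind the bond formation.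

A neural network potential named OrbMol v2 supplied both geometries and energies. Barriers count from the complex of both partners, in gas-phase free energy (low modes treated after Grimme, at 298 K and 1 atm). For the attack of N6 at C5, the calculation gives a barrier of 7.8 kcal/mol; the blind forecast of 17.0 kcal/mol for the barrier ended up 9.2 kcal/mol too high. The step as a whole comes with a -51.1 kcal/mol reaction energy, between the two end minima, the products lying together as one complex. The barrier counts from one arrangement and conformer of the partners, and a lower one may exist.

Turning to the bonds, GFN2-xTB provided charges and Wiberg bond orders. The saddle point has a bond order of 0.38 for C5-N6 at the saddle point and a bond order of 0.88 for C5-Cl3. Between the two partners, the pyrrolide has given up electron density at the transition state, and the substrate has taken up electron density at the saddle point. For the new bond, the computed structure shows C5-N6 at 2.01 Å at the transition state; the guess of 1.80 Å for C5-N6 proved 0.21 Å too short. In the product, the same two atoms show C5-N6 of length 1.42 Å at the path's product end. On the side of the chlorine, the reactant shows C5-Cl3 measuring 1.75 Å at the start of the path. The saddle point then has C5-Cl3 of length 1.80 Å in the transition structure; the guess of 2.10 Å for C5-Cl3 lay 0.30 Å too long. The potential stands in for ωB97M-V in def2-TZVPD. To agree with DFT on steps of this kind, the energy of the saddle point was lowered by three tenths of a kcal/mol.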